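I start from the drawing: `[CH2:9]=[CH:5][CH:6]=[CH2:2].C1CC[C:8](=[S:4])C1>>C1CC[C:8]2(C1)[CH2:9][CH:5]=[CH:6][CH2:2][S:4]2`. The left-hand molecule is an open chain of four carbons with two double bonds. Its ends, C9 and C2, are plain methylene ends. C5 sits next to C9, C6 sits next to C2, and each of these two inner carbons carries one hydrogen. The right-hand molecule is a five-membered carbon ring with one sulfur attached by a double bond. That ring carbon is C8, and the sulfur is S4. C8 has two ring methylene groups as its neighbours, and no other group.

As drawn, from left to right, this step is a hetero-Diels-Alder reaction of a diene with a thiocarbonyl compound. Partner A is `[CH2:9]=[CH:5][CH:6]=[CH2:2]`, which bears C2, C5, C6 and C9, and partner B is `[S:4]=[C:8]1CCCC1`, which bears S4 and C8.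

Now I list the changes. Two bonds form: C9-C8 and C2-S4. C9-C5 drops to a single bond. C6-C2 drops to a single bond. C8-S4 drops to a single bond. C5-C6 rises to a double bond. The product carries a new six-membered ring with one sulfur in it.

That leaves me with open questions. How far has each new bond come at the transition state? Which partner gives electrons? What does it cost to bend each partner into shape? I take the geometry now.

Charges are IAO charges and bond orders are Wiberg bond orders in the IAO basis, at B3LYP-D3(BJ)/def2-SVP. The saddle point has 2.30 Å for C9-C8 and 2.50 Å for C2-S4 at the transition state. I turn to the progress of these two bonds. C9-C8 has made 35% of its change in bond order, and C2-S4 has made 34% of its change in bond order. C9-C8 and C2-S4 are about equally far along at the transition state.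

What about the bonds of partner A? At the saddle point I find a bond order of 1.33 for C5-C6 at the transition state, a bond order of 1.54 for C9-C5 and a bond order of 1.55 for C6-C2. Partner B shows a bond order of 1.49 for C8-S4. Where does this point lie on the path? The transition state is early, and the path has a single stage.

Now I need energies. Unless the sentence names something else, read every energy as electronic energy at ωB97M-V/def2-TZVP on geometries from B3LYP-D3(BJ)/def2-SVP in the gas phase and every barrier as measured from the separated molecules. Which partner gives electrons? I check the frontier orbitals in both directions. The gap from the HOMO of partner A to the LUMO of partner B at B3LYP-D3(BJ)/def2-SVP, 4.7 eV, and the gap from the HOMO of partner B to the LUMO of partner A at B3LYP-D3(BJ)/def2-SVP, 4.7 eV, are about the same.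

How high is the barrier? The calculation gives a barrier of 16.6 kcal/mol in electronic energy above the separated molecules at ωB97M-V/def2-TZVP//B3LYP-D3(BJ)/def2-SVP in the gas phase. What goes into the climb, partner by partner? The 15.0 kcal/mol of electronic energy to distort partner A, the 9.9 kcal/mol of electronic energy to distort partner B and the electronic interaction energy of -14.7 kcal/mol between them add up to the barrier of 10.2 kcal/mol in electronic energy above the separated molecules at B3LYP-D3(BJ)/def2-SVP in the gas phase.

Where does the step end? It ends with a reaction energy of -38.9 kcal/mol in electronic energy between the separate, relaxed molecules of the two sides at ωB97M-V/def2-TZVP//B3LYP-D3(BJ)/def2-SVP in the gas phase.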